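`C[C:10]#[N+:5][C-:1](c1ccco1)[CH:6]=[C:8](C)[CH3:3]>>C/[CH:10]=[N:5]/[C:1](c1ccco1)=[CH:6]\[C:8](C)=[CH2:3]`

`C[C:10]#[N+:5][C-:1](c1cccc(C#N)c1)[CH:6]=[C:8](C)[CH3:3]>>C/[CH:10]=[N:5]/[C:1](c1cccc(C#N)c1)=[CH:6]\[C:8](C)=[CH2:3]`

One class holds both reactions shown: taken from left to right as drawn, either one is a [1,6] shift of hydrogen from a methyl group, cis to the dipole on the far carbon of the vinyl group, to the nitrile carbon of a C-vinyl nitrile ylide, giving a 2-azatriene.

The two reactions differ at one place: C1 carries a 2-furyl group in the 2-furyl member and a 3-cyanophenyl group in the 3-cyanophenyl member. On the left-hand side of each reaction stands a nitrile ylide, drawn with a positive charge on N5 and a negative charge on C1. There C10 bears a methyl group and is triply bonded to N5, C1 bears the varied group and C6, and C6 is doubly bonded to C8, which carries two methyl groups, one of them made up of C3 and its hydrogens, H3 among them. On the right-hand side stands an uncharged molecule, in which C10 bears the former H3 and is doubly bonded to N5. In both reactions H3-C10 forms and H3-C3 breaks. C3-C8 rises to a double bond, C6-C1 rises to a double bond, and C8-C6 drops to a single bond. The varied group stands on C1 on both sides, directly on an atom whose bonds change, as C1 is one end of C6-C1. The 2-furyl group is a five-membered ring with one oxygen atom, joined to C1 through the ring carbon next to that oxygen. The 3-cyanophenyl group is a six-membered carbon ring joined to C1, with its cyano group on the ring carbon meta to that link.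

Lower means more negative or less positive, and a lower member is named only where the two differ by more than 1.0 kcal/mol; one definition serves both members: right-hand side less left-hand side, taken between the reactant and the product, each at its lowest located minimum; the four numbers rest on the structures optimised at B3LYP-D3(BJ)/def2-SVP; what is compared throughout is the electronic reaction energy in the gas phase. The 2-furyl member has a reaction energy of -20.5 kcal/mol at B3LYP-D3(BJ)/def2-SVP, the 3-cyanophenyl member one of -17.9 kcal/mol; the two differ by 2.6 kcal/mol, with the 2-furyl member the lower. At ωB97M-V/def2-TZVP the 2-furyl member shows a reaction energy of -25.2 kcal/mol, the 3-cyanophenyl member one of -22.9 kcal/mol; the two differ by 2.3 kcal/mol, with the 2-furyl member the lower. Run the 3-cyanophenyl member's reaction forwards and the 2-furyl member's backwards, on paper: the energy of that exchange is the 3-cyanophenyl member's reaction energy less the 2-furyl member's. Putting ωB97M-V/def2-TZVP in place of B3LYP-D3(BJ)/def2-SVP shifts the 2-furyl member's reaction energy by -4.7 kcal/mol and the 3-cyanophenyl member's by -5.0 kcal/mol; that takes the difference from +2.6 kcal/mol to +2.3 kcal/mol: a change of 0.3 kcal/mol. The count for this class covers 123 pairs built from 113 reactions: a pair's difference changes by a median of 0.7 kcal/mol, against 3.7 kcal/mol for a reaction energy alone, both as sizes; in eight pairs out of ten the change is 1.2 kcal/mol or less; for the 88 pairs that can be ranked at B3LYP-D3(BJ)/def2-SVP, the ranking at ωB97M-V/def2-TZVP is the same in 69, reversed in none and too close to call in 19; this pair is one of the pairs counted for the class. If a pair is a new one of this class, take the difference at ωB97M-V/def2-TZVP to be its value at B3LYP-D3(BJ)/def2-SVP: within 1.2 kcal/mol of that value eight times out of ten; in 69 of the 88 ranked pairs the lower member stays the same; a difference changes by 0.7 kcal/mol in the median, a reaction energy on its own shifts by 3.7 kcal/mol: at least twice as much; the counts compare one setting with the other and give no verdict on either level. This pair's own difference changes by 0.3 kcal/mol between the two settings, within the rule's 1.2 kcal/mol; and the 2-furyl member keeps the lower reaction energy from B3LYP-D3(BJ)/def2-SVP to ωB97M-V/def2-TZVP.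

How often such an estimate holds was counted on some computed cases of the class; for further cases it may hold less often.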